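`[CH:5]#[N+:7][O-:9].C[C:3](C)=[N:6]C(F)(F)F>>C[C:3]1(C)[O:9][N:7]=[CH:5][N:6]1C(F)(F)F`

`C[C:5]#[N+:7][O-:9].C[C:3](C)=[N:6]C(F)(F)F>>C[C:5]1=[N:7][O:9][C:3](C)(C)[N:6]1C(F)(F)F`

Read from left to right, both reactions drawn here are of one class: each is a 1,3-dipolar cycloaddition of a nitrile oxide to an imine.

The one change between the two drawings is the group on C5: the hydrogen member has a hydrogen there, and the methyl member has a methyl group. That group sits directly on a reacting atom, and C5 takes on a new bond in both members. In each, the nitrile oxide is a chain of three atoms: C5 is triple-bonded to N7, and N7 is single-bonded to O9, with a positive formal charge on N7 and a negative one on O9. The partner is the same imine in both members. Its C3 carries two methyl groups and is double-bonded to N6, and N6 carries a trifluoromethyl group.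

Two new bonds form, the same two in both members. C5-N6 joins the carbon end of the nitrile oxide to the imine nitrogen, and O9-C3 joins its oxygen end to the imine carbon. C5-N7 drops to a double bond and N6-C3 drops to a single bond. No atom leaves. Each product is an uncharged five-membered ring of C3, O9, N7, C5 and N6. In that ring, C3 keeps its two methyl groups, N6 keeps its trifluoromethyl group, and C5 keeps its own group.

Both levels use one set of geometries, optimised at B3LYP-D3(BJ)/def2-SVP; the two barriers have the same kind of zero: the separated molecules; a gap is called only where it is larger than 1.0 kcal/mol; the kind of energy and the medium stay the same throughout: electronic energy, in the gas phase.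

At B3LYP/def2-SVP the calculation gives 15.0 kcal/mol for the hydrogen member and 13.1 kcal/mol for the methyl member: the two lie 1.9 kcal/mol apart, and the methyl member has the lower barrier.

The hydrogen member's barrier stands at 8.8 kcal/mol and the methyl member's at 5.5 kcal/mol at B3LYP-D3(BJ)/def2-SVP: the two lie 3.3 kcal/mol apart, and the methyl member has the lower barrier.

With the change of level the hydrogen member's barrier moves by -6.2 kcal/mol and the methyl member's by -7.6 kcal/mol: the gap (the methyl member's barrier less the hydrogen member's) goes from -1.9 kcal/mol to -3.3 kcal/mol and so moves by 1.4 kcal/mol.

For the 70 pairs counted in this class, which 61 reactions make up, a barrier's move has a median size of 7.5 kcal/mol, a gap's move one of 1.1 kcal/mol, and eight of ten gaps move by no more than 1.8 kcal/mol; 50 of the pairs have a gap that is called at B3LYP/def2-SVP: at B3LYP-D3(BJ)/def2-SVP the order is kept in 47 of these, turned round in none and too close to call in 3; this pair is one of those counted.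

When a further pair of the class is taken up, the estimate of the gap at B3LYP-D3(BJ)/def2-SVP is the gap at B3LYP/def2-SVP, to within 1.8 kcal/mol in eight cases of ten; against a gap's 1.1 kcal/mol, a barrier's own median move is 7.5 kcal/mol: twice as much or more; the 1.8 kcal/mol comes from the spread of the gaps' moves and says nothing of the error of either level.

Worked on this pair: a move of 1.4 kcal/mol, within the allowance of 1.8 kcal/mol; the pair's order holds: the methyl member has the lower barrier at B3LYP/def2-SVP and at B3LYP-D3(BJ)/def2-SVP.

How often such an estimate holds was counted on some computed cases of the class; for further cases it may hold less often.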